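Student: When someone quotes "the barrier" for `C[C@H:6]1[CH2:2][C:3](C(F)F)=[N:8]1>>C/[CH:6]=[N:8]/[C:3](C(F)F)=[CH2:2]`, which number do they mean?

Tutor: Start with the bonds. C2-C6 breaks, the one bond that does, and no new pair of atoms is joined. C2-C3 rises to a double bond, N8-C6 rises to a double bond, and C3-N8 drops to a single bond. The methyl group stays on C6 and the difluoromethyl group stays on C3. The reactant is a four-membered ring, and the product is an open chain. The step drawn here, read from left to right, is a four-electron ring opening of a 1-azetine.

Now the questions. How high is the saddle point between these two structures? Does that height move when we change the kind of energy we count? And from which point do we begin the count?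

We need a convention before any number. Unless something else is named, an energy here is an electronic energy at ωB97M-V/def2-TZVP on geometries from B3LYP-D3(BJ)/def2-SVP in the gas phase, and a barrier is counted from the reactant at its lowest located minimum. On that convention the calculation finds a 34.7 kcal/mol barrier in electronic energy above the reactant at its lowest located minimum at ωB97M-V/def2-TZVP//B3LYP-D3(BJ)/def2-SVP in the gas phase. The bare electronic energy is the foot of a ladder, and each rung of it is another correct answer to your question.

The next rung carries a 32.6 kcal/mol barrier in electronic energy with zero-point energy above the reactant at its lowest located minimum at ωB97M-V/def2-TZVP//B3LYP-D3(BJ)/def2-SVP in the gas phase. The enthalpy of activation is the difference in enthalpy between the transition state and the reactant. That rung holds a 32.8 kcal/mol barrier in enthalpy above the reactant at its lowest located minimum at ωB97M-V/def2-TZVP//B3LYP-D3(BJ)/def2-SVP in the gas phase. The free-energy rung opens with a 32.2 kcal/mol barrier in free energy (harmonic, 1 atm) above the reactant at its lowest located minimum at ωB97M-V/def2-TZVP//B3LYP-D3(BJ)/def2-SVP in the gas phase. Changing the treatment of the low modes brings a 32.3 kcal/mol barrier in free energy (low modes after Grimme, 1 atm) above the reactant at its lowest located minimum at ωB97M-V/def2-TZVP//B3LYP-D3(BJ)/def2-SVP in the gas phase. Switching the standard state leaves two entries to place. One is a 32.2 kcal/mol barrier in free energy (harmonic, 1 M) above the reactant at its lowest located minimum at ωB97M-V/def2-TZVP//B3LYP-D3(BJ)/def2-SVP in the gas phase. The other is a 32.3 kcal/mol barrier in free energy (low modes after Grimme, 1 M) above the reactant at its lowest located minimum at ωB97M-V/def2-TZVP//B3LYP-D3(BJ)/def2-SVP in the gas phase.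

Now the starting point of the count. Everything so far stands on the reactant at its lowest located minimum. The path itself begins at a minimum of its own, the one reached by following the saddle point down on the reactant side. That starting point carries a 34.7 kcal/mol barrier in electronic energy above the minimum at the reactant end of the path at ωB97M-V/def2-TZVP//B3LYP-D3(BJ)/def2-SVP in the gas phase.

Last comes where the step leads, the open chain `C=C(/N=C/C)C(F)F`. The step has a reaction energy of -4.6 kcal/mol in electronic energy between the minima at the two ends of the path at ωB97M-V/def2-TZVP//B3LYP-D3(BJ)/def2-SVP in the gas phase. It also has a reaction energy of -8.7 kcal/mol in electronic energy between the minima at the two ends of the path at B3LYP-D3(BJ)/def2-SVP in the gas phase.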